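Which groups sit on the reacting atoms here? You read them off the drawing: `CC(C)C[c:10]1[n:4][n:1][cH:3][n:5][n:2]1.C[C:6]#[CH:9]>>CC(C)C[C@@:10]12[N:4]=[N:1][C@@H:3]([N:5]=[N:2]1)[C:6](C)=[CH:9]2`.

The step drawn here, read from left to right, is a Diels-Alder reaction of an azine with an alkyne.

In `CC(C)C[c:10]1[n:4][n:1][cH:3][n:5][n:2]1` the six-membered ring holds four nitrogens and two carbons: C10 carries an isobutyl group through its methylene, and C3 carries a hydrogen. In `[CH:9]#[C:6]C`, propyne, C6 carries a methyl group and C9 a hydrogen. Which end meets which? C10-C9 forms, joining the ring carbon with the isobutyl group to the alkyne carbon with the hydrogen, and C3-C6 forms, joining the ring carbon with the hydrogen to the alkyne carbon with the methyl group. What do you draw for the ring bonds? N2-N5 and N4-N1 each rise to a double bond, while C10-N2, C10-N4, N5-C3 and N1-C3 each drop to a single bond. C9-C6, a triple bond in the alkyne, is a double bond in `C[C:6]1=[CH:9][C@:10]2(CC(C)C)[N:4]=[N:1][C@H:3]1[N:5]=[N:2]2`. There C10 and C3 are the bridgeheads of a bicycle with three bridges of two atoms each.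

The geometries are those optimised in the gas phase, and a solvent model enters by single-point energies on them; a barrier is counted from the separated molecules; one level serves throughout, B3LYP-D3(BJ)/def2-SVP, and the energies are electronic. In a conductor-like polarizable continuum model of acetonitrile this step's barrier is 14.2 kcal/mol; in the SMD (solvation model based on density) continuum model of acetonitrile it is 16.0 kcal/mol: a change of +1.8 kcal/mol. Taking the 182 counted steps of the class together, eight of ten shifts lie from +1.3 kcal/mol to +2.3 kcal/mol, around a median of +1.8 kcal/mol; this step, itself counted, lies within that span. With a further step of the class in view, the estimate of the barrier in the SMD model of acetonitrile is the value in the conductor-like model of acetonitrile plus 1.8 kcal/mol, plus or minus 0.5 kcal/mol, the span's greatest distance from the median; the margin speaks of the shift alone and leaves open whether either model is right. Put to this step, the rule gives 14.2 kcal/mol plus 1.8 kcal/mol, or 16.0 kcal/mol: to the tenth the barrier computed in the SMD model of acetonitrile; without the 1.8 kcal/mol of the rule the gap is 1.8 kcal/mol.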